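`C=CC[N+:6](=[CH2:3])[O-:4].C/[CH:1]=[CH:2]/CO>>C=CC[N:6]1[CH2:3][C@H:1](C)[C@@H:2](CO)[O:4]1`

`C=CC[N+:6](=[CH2:3])[O-:4].C/[CH:1]=[CH:2]/C>>C=CC[N:6]1[CH2:3][C@@H:1](C)[C@H:2](C)[O:4]1`

Taken from left to right as drawn, the one reaction is a 1,3-dipolar cycloaddition of a nitrone to an alkene and so is the other.

Both members start from the same nitrone, `C=CC[N+:6](=[CH2:3])[O-:4]`, which carries an allyl group on N6, with C3 as its methylene end and O4 as its oxygen. The other molecule on each left-hand side is an alkene with a double bond between C1 and C2 and a methyl group on C1. In the hydroxymethyl member that alkene is `C/[CH:1]=[CH:2]/CO`; in the methyl member it is `C/[CH:1]=[CH:2]/C`. Each right-hand side is one molecule: `C=CC[N:6]1[CH2:3][C@H:1](C)[C@@H:2](CO)[O:4]1` for the hydroxymethyl member and `C=CC[N:6]1[CH2:3][C@@H:1](C)[C@H:2](C)[O:4]1` for the methyl member. Its ring has five atoms: N6, C3, C1, C2 and O4. Two bonds are new on the right-hand side: C3-C1 forms, and O4-C2 forms. C3-N6 drops to a single bond, and C1-C2 drops to a single bond. The formal charges on N6 and O4 are gone. The one group that changes stands on C2: a hydroxymethyl group in the hydroxymethyl member, a methyl group in the methyl member. On the left-hand side C2 is an alkene carbon; on the right-hand side it is a ring carbon bonded to O4. On both sides, then, the changed group stands directly on an atom whose bonds change.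

What is compared throughout is the electronic reaction energy in the gas phase; a difference of 1.0 kcal/mol or less is too close to call; above that, the lower reaction energy is the more negative or less positive one; structures are not part of the comparison: reactants and products are those optimised at B3LYP-D3(BJ)/def2-SVP for both levels; one definition serves both members: right-hand side less left-hand side, taken between the separate, relaxed molecules of the two sides.

The hydroxymethyl member has a reaction energy of -29.9 kcal/mol at B3LYP/def2-SVP, the methyl member one of -24.8 kcal/mol; the two differ by 5.1 kcal/mol, with the hydroxymethyl member the lower.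

At B3LYP-D3(BJ)/def2-SVP the hydroxymethyl member shows a reaction energy of -37.2 kcal/mol, the methyl member one of -31.8 kcal/mol; the difference comes to 5.4 kcal/mol, and the lower value belongs to the hydroxymethyl member.

The difference, the methyl member's reaction energy less the hydroxymethyl member's, is what a formal exchange would cost or give: the methyl member's reaction forwards together with the hydroxymethyl member's backwards.

Between B3LYP/def2-SVP and B3LYP-D3(BJ)/def2-SVP the shifts in reaction energy are -7.3 kcal/mol for the hydroxymethyl member, -7.0 kcal/mol for the methyl member; the difference between the two changes by 0.3 kcal/mol, from +5.1 kcal/mol to +5.4 kcal/mol.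

For this class the count runs over 286 pairs, which draw on 353 reactions: this change of level shifts a reaction energy by 6.9 kcal/mol and the difference within a pair by 0.7 kcal/mol, median sizes; in eight pairs out of ten the difference changes by at most 1.4 kcal/mol; a lower member is named at B3LYP/def2-SVP in 188 pairs; at B3LYP-D3(BJ)/def2-SVP that member stays lower in 165, gives way in 2, and the call is too close in 21; this pair was itself counted.

In the case of one more pair from this class, carry the difference at B3LYP/def2-SVP over unchanged; eight times out of ten the difference at B3LYP-D3(BJ)/def2-SVP lies within 1.4 kcal/mol of that; of the 188 ranked pairs the ranking survives in 165; single reaction energies are shifted at least twice as much, 6.9 kcal/mol against 0.7 kcal/mol in the median; what is measured is the change of level, not the error of either level.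

Carried over unchanged, this pair's difference would be off by 0.3 kcal/mol, within the 1.4 kcal/mol allowed; the ranking is the same both times: the hydroxymethyl member lies lower at B3LYP/def2-SVP and at B3LYP-D3(BJ)/def2-SVP.

How often such an estimate holds was counted on some computed cases of the class; for further cases it may hold less often.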